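`N[C:1](N)([NH2:9])[C@H:6](N)[OH:3]`

I have to make C6-N9 and C1-O3 and break C6-O3 and C1-N9 in `N[C:1](N)([NH2:9])[C@H:6](N)[OH:3]>>N[C:1](N)([OH:3])[CH:6](N)[NH2:9]`: what does this step look like, and how far is its barrier corrected?

The class of this step gathers steps that start from one molecule, drawn from two public data sets and recomputed at one level, in each of which, as here, a carbon-nitrogen bond forms, a carbon-oxygen bond forms, a carbon-nitrogen bond breaks and a carbon-oxygen bond breaks. The sorting looks at the changing bonds and at which of them share an atom, at nothing beyond in the molecule; the members hold up to 9 non-hydrogen atoms.

Start with the reactant, a chain of two carbons, C1 and C6, with seven non-hydrogen atoms in all: those two carbons, four nitrogens and one oxygen. No atom carries a formal charge in either structure. C1 bears three amino groups, and N9 is the nitrogen of one of them. C6 bears one hydrogen, one amino group and a hydroxyl group, whose oxygen is O3, and it is drawn as a stereocentre. N9 and O3 stand on neighbouring carbons, with two hydrogens on N9 and one on O3. At the saddle point the reacting atoms form a ring of four atoms, running C1, N9, C6, O3 and back to C1, and the four bonds from your question are its sides. In the product, C1-O3 and C6-N9 are the new bonds: C1 now bears a hydroxyl group and two amino groups, and C6 bears two amino groups and one hydrogen, with no stereocentre mark in the drawing.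

Measured from the minimum at the reactant end of the path, the two barriers share one level, B3LYP-D3(BJ)/def2-SVP in the gas phase, which also gave geometries and harmonic frequencies; in this class one molecule passes through the saddle point. The zero-point energy is the vibrational energy left at absolute zero; the saddle point's share less the starting point's is added to the electronic barrier. The electronic barrier of this step, 79.2 kcal/mol, becomes 74.9 kcal/mol with zero-point energy: the correction amounts to -4.3 kcal/mol. Among 104 steps of this class the correction runs from -4.6 kcal/mol to -2.8 kcal/mol in four cases of five, with -4.0 kcal/mol as its median; the step told here lies inside that range. The rule to carry over: electronic barrier less 4.0 kcal/mol gives the barrier with zero-point energy, within 1.2 kcal/mol for at least four in five counted steps. On this step the rule predicts 75.2 kcal/mol, the calculation finds 74.9 kcal/mol, 0.3 kcal/mol away, inside the margin.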